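The forecaster had before it the two drawn structures, the list of bonds that change, the level of theory and the medium; no computed number was available to it. The reactant `C[C@H:3]1CN1C[C:4]#[N:2]` is an aziridine whose ring nitrogen carries a cyanomethyl group and whose ring carbon C3 bears a methyl group and the hydrogen H3. In the product `[H]/[N:2]=[C:4]1/CN2C[C@@:3]12C` that hydrogen sits on N2. With labels the step is `C[C@H:3]1CN1C[C:4]#[N:2]>>C[C@@:3]12CN1C/[C:4]2=[N:2]/[H]`. Read off the drawings, C3-H3 breaks, N2-H3 forms, and C3-C4 forms. The new carbon-carbon bond closes a four-membered ring that shares an edge with the aziridine, and the cyano group becomes an exocyclic imine. The reacting atoms C3, H3, N2 and C4 make up a ring of four atoms at the transition state.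

From these drawings the forecaster reasoned that a hydrogen moving across a short, bent path would be costly. It reasoned further that the carbon-carbon bond would have to form at an angle poorly suited to a linear cyano group. The forecaster pictured the fused bicyclic product as much less comfortable than the reactant, so it expected a transition state lying toward the product side. The tether through the ring nitrogen was thought to keep the reacting ends near each other, but the forecaster expected no electronic relief from it. The barrier was expected to be that of a unimolecular four-centre hydrogen shift with the cost of the new ring added to it. For the geometry, the forecaster expected the new carbon-carbon contact to have closed a good part of the way. The bond from carbon to the migrating hydrogen should, in the forecaster's view, be stretched but still recognisably a bond.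

The geometry comes first. At the saddle point the calculation gives C3-C4 at 2.02 Å and N2-H3 at 1.33 Å and C3-H3 at 1.78 Å at the transition state. For reference, the calculation gives C3-H3 measuring 1.10 Å at the reactant end of the path, and the two new bonds end as C3-C4 measuring 1.50 Å at the product end of the path and N2-H3 measuring 1.03 Å.

How far each bond has come is a question of bond orders; bond orders are Wiberg bond orders in the IAO basis and charges are IAO charges, at B3LYP-D3(BJ)/def2-SVP. By that count C3-H3 stands at 88% of its change in bond order at the transition state, whereas C3-C4 stands at 34% of its change in bond order and N2-H3 stands at 31% of its change in bond order. On the average, the three forming and breaking bonds have made 51% of their change in bond order on average. The calculation also gives a synchronicity of 0.64 at the transition state, and the path runs in one stage. As for the sequence, along the path C3-H3 changes before C3-C4. The charges describe the hydrogen in transit: the calculation gives 0.12 e on H3 at the reactant end of the path and 0.37 e on H3 at the transition state, next to -0.37 e on N2.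

The energies remain, and a convention is needed for them: energies are given in electronic energy at ωB97M-V/def2-TZVP//B3LYP-D3(BJ)/def2-SVP in the gas phase, unless something else is named, and a barrier is counted from the minimum at the reactant end of the path. The calculation gives a 103.3 kcal/mol barrier in electronic energy above the minimum at the reactant end of the path at ωB97M-V/def2-TZVP//B3LYP-D3(BJ)/def2-SVP in the gas phase. Across the whole step it gives a reaction energy of 15.2 kcal/mol in electronic energy between the minima at the two ends of the path at ωB97M-V/def2-TZVP//B3LYP-D3(BJ)/def2-SVP in the gas phase.

The verdicts can now be taken item by item. On the height of the barrier: the blind forecast of 65.0 kcal/mol for the barrier in electronic energy above the minimum at the reactant end of the path at ωB97M-V/def2-TZVP//B3LYP-D3(BJ)/def2-SVP in the gas phase came out 38.3 kcal/mol too low. On the carbon-carbon distance: the blind forecast of 1.98 Å for C3-C4 at the transition state came out 0.04 Å too short, which counts as a hit. On the bond to the departing hydrogen: the forecast of 1.42 Å for C3-H3 came out 0.36 Å too short. On the place of the saddle point along the path: the blind forecast that the transition state would be late does not hold: this is a central transition state.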